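Let us start with the bonds that have to be made and broken in `FC(F)[CH2:5][OH:7].FC(F)(F)[C:3](c1ccccc1Cl)=[O:2]>>FC(F)[CH:5]=[O:7].FC(F)(F)[C@@H:3](c1ccccc1Cl)[OH:2]`: H5-C3 and H7-O2 must form, while H5-C5 and O7-H7 must break. One hydrogen, H5, travels from carbon to carbon, and the other, H7, travels from oxygen to oxygen. C5-O7 rises to a double bond, and C3-O2 drops to a single bond. On the left, C5 carries the difluoromethyl group, and C3 carries the trifluoromethyl group and an ortho-chlorophenyl ring.

The step drawn here, read from left to right, is an uncatalysed transfer of two hydrogens from an alcohol to a carbonyl group.

So we have one saddle point to talk about, and several questions to put to it. How high is it? When we say "the barrier", which kind of energy do we mean? What happens to the figure as we walk from the bare electronic energy towards free energy? And what do other levels of theory give on the very same structures?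

We need a convention before we write anything down: what follows is electronic energy at ωB97M-V/def2-TZVP on geometries from B3LYP-D3(BJ)/def2-SVP in the gas phase, with each barrier counted from the separated molecules, wherever nothing else is named. On that footing the calculation finds a barrier that comes to 31.0 kcal/mol above the separated molecules, in electronic energy at ωB97M-V/def2-TZVP//B3LYP-D3(BJ)/def2-SVP in the gas phase.

Now we walk through the kinds of energy, one at a time. Adding the vibrational zero-point term, we arrive at a barrier that comes to 27.3 kcal/mol above the separated molecules, in electronic energy with zero-point energy at ωB97M-V/def2-TZVP//B3LYP-D3(BJ)/def2-SVP in the gas phase. Enthalpy is the next stop, and there we write a barrier that comes to 26.7 kcal/mol above the separated molecules, in enthalpy at ωB97M-V/def2-TZVP//B3LYP-D3(BJ)/def2-SVP in the gas phase. Free energy comes next, and in its harmonic form we have a barrier that comes to 40.3 kcal/mol above the separated molecules, in free energy (harmonic, 1 atm) at ωB97M-V/def2-TZVP//B3LYP-D3(BJ)/def2-SVP in the gas phase.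

Soft vibrations get a separate treatment. The treatment of low modes after Grimme gives each vibration an entropy between that of a harmonic oscillator and that of a free rotor, the softer the vibration, the closer to the rotor, while zero-point energy and enthalpy stay harmonic. With that treatment in place, the board carries a barrier that comes to 41.5 kcal/mol above the separated molecules, in free energy (low modes after Grimme, 1 atm) at ωB97M-V/def2-TZVP//B3LYP-D3(BJ)/def2-SVP in the gas phase.

The standard state is the remaining choice. Going over to the molar standard state, the harmonic treatment gives a barrier that comes to 38.4 kcal/mol above the separated molecules, in free energy (harmonic, 1 M) at ωB97M-V/def2-TZVP//B3LYP-D3(BJ)/def2-SVP in the gas phase. On that same standard state, the low-mode treatment gives a barrier that comes to 39.6 kcal/mol above the separated molecules, in free energy (low modes after Grimme, 1 M) at ωB97M-V/def2-TZVP//B3LYP-D3(BJ)/def2-SVP in the gas phase.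

Now the level of theory. Keeping the structures of the saddle point and of the minima on both sides as B3LYP-D3(BJ)/def2-SVP gave them, the barrier in electronic energy above the separated molecules in the gas phase is 20.2 kcal/mol at B3LYP-D3(BJ)/def2-SVP, 29.8 kcal/mol at M06-2X/6-311+G(d,p), 27.4 kcal/mol at M06-2X/6-31G(d), 18.3 kcal/mol at PBE0-D3(BJ)/def2-SVP and 31.0 kcal/mol at ωB97M-V/def2-TZVP.

We can also set each level against the one that supplied the geometries. From B3LYP-D3(BJ)/def2-SVP to M06-2X/6-31G(d)//B3LYP-D3(BJ)/def2-SVP the barrier, counted from the separated molecules, rises by 7.2 kcal/mol; both barriers are in electronic energy in the gas phase. Next, from B3LYP-D3(BJ)/def2-SVP to M06-2X/6-311+G(d,p)//B3LYP-D3(BJ)/def2-SVP the barrier, counted from the separated molecules, rises by 9.6 kcal/mol; both barriers are in electronic energy in the gas phase. And from B3LYP-D3(BJ)/def2-SVP to PBE0-D3(BJ)/def2-SVP//B3LYP-D3(BJ)/def2-SVP the barrier, counted from the separated molecules, falls by 1.9 kcal/mol; both barriers are in electronic energy in the gas phase.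

Where does the step lead?

The path ends with a -0.1 kcal/mol reaction energy between the minima at the two ends of the path, in electronic energy at B3LYP-D3(BJ)/def2-SVP in the gas phase.

It also shows a -0.5 kcal/mol reaction energy between the minima at the two ends of the path, in electronic energy at ωB97M-V/def2-TZVP//B3LYP-D3(BJ)/def2-SVP in the gas phase.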